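What barrier and what reaction energy does each level of theory give for the step `Brc1ccc([CH2:8][OH:1])cc1.C/[CH:7]=[N:6]/C>>Brc1ccc([CH:8]=[O:1])cc1.C[CH2:7][NH:6]C`?

Two bonds form, H8-C7 and H1-N6, and two break, H8-C8 and O1-H1. H8 passes from C8 of `[OH:1][CH2:8]c1ccc(Br)cc1` to C7 of `C/[CH:7]=[N:6]/C`, and H1 passes from O1 to N6. C8-O1 rises to a double bond, which gives the aldehyde `O=Cc1ccc(Br)cc1`, and C7-N6 drops to a single bond, which gives the amine `CCNC`. As drawn, from left to right, this step is an uncatalysed transfer of two hydrogens from an alcohol to an imine.

The saddle point and the minima on both sides were optimised at B3LYP-D3(BJ)/def2-SVP, and every other level below is a single point on those geometries. Three questions stand open. How high is the barrier at the level of the geometry? How large is the shift at each of the other levels? What reaction energy goes with each barrier?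

The level is B3LYP-D3(BJ)/def2-SVP in the gas phase and the energies are given in electronic energy, unless something else is named; a barrier is counted from the separated molecules. For the step as drawn, the calculation finds a barrier in electronic energy above the separated molecules at B3LYP-D3(BJ)/def2-SVP in the gas phase that comes to 16.1 kcal/mol. The balance between the two sides is a reaction energy of -8.6 kcal/mol in electronic energy between the separate, relaxed molecules of the two sides at B3LYP-D3(BJ)/def2-SVP in the gas phase.

Now the single points, taken one functional after another, and within a functional one basis set after another. The opening single point assigns the step a barrier in electronic energy above the separated molecules at B3LYP/def2-SVP//B3LYP-D3(BJ)/def2-SVP in the gas phase that comes to 22.9 kcal/mol. Its balance between the two sides is a reaction energy of -8.4 kcal/mol in electronic energy between the separate, relaxed molecules of the two sides at B3LYP/def2-SVP//B3LYP-D3(BJ)/def2-SVP in the gas phase. Set against B3LYP-D3(BJ)/def2-SVP, B3LYP/def2-SVP//B3LYP-D3(BJ)/def2-SVP raises the barrier, counted from the separated molecules, by 6.8 kcal/mol, both in electronic energy in the gas phase.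

A second functional appears here with two basis sets. The basis set already in use brings a barrier in electronic energy above the separated molecules at ωB97X-D/def2-SVP//B3LYP-D3(BJ)/def2-SVP in the gas phase that comes to 20.3 kcal/mol. Beside that barrier stands a reaction energy of -8.5 kcal/mol in electronic energy between the separate, relaxed molecules of the two sides at ωB97X-D/def2-SVP//B3LYP-D3(BJ)/def2-SVP in the gas phase. Set against B3LYP-D3(BJ)/def2-SVP, ωB97X-D/def2-SVP//B3LYP-D3(BJ)/def2-SVP raises the barrier, counted from the separated molecules, by 4.2 kcal/mol, both in electronic energy in the gas phase.

Keeping that functional and changing the basis set, the step shows a barrier in electronic energy above the separated molecules at ωB97X-D/def2-TZVP//B3LYP-D3(BJ)/def2-SVP in the gas phase that comes to 24.5 kcal/mol. The two sides are then separated by a reaction energy of -7.2 kcal/mol in electronic energy between the separate, relaxed molecules of the two sides at ωB97X-D/def2-TZVP//B3LYP-D3(BJ)/def2-SVP in the gas phase. Set against B3LYP-D3(BJ)/def2-SVP, ωB97X-D/def2-TZVP//B3LYP-D3(BJ)/def2-SVP raises the barrier, counted from the separated molecules, by 8.5 kcal/mol, both in electronic energy in the gas phase.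

A third functional shares that basis set, and for it the calculation has a barrier in electronic energy above the separated molecules at ωB97M-V/def2-TZVP//B3LYP-D3(BJ)/def2-SVP in the gas phase that comes to 26.5 kcal/mol. The balance that belongs to this barrier is a reaction energy of -6.0 kcal/mol in electronic energy between the separate, relaxed molecules of the two sides at ωB97M-V/def2-TZVP//B3LYP-D3(BJ)/def2-SVP in the gas phase. Set against B3LYP-D3(BJ)/def2-SVP, ωB97M-V/def2-TZVP//B3LYP-D3(BJ)/def2-SVP raises the barrier, counted from the separated molecules, by 10.5 kcal/mol, both in electronic energy in the gas phase.

The remaining level brings a functional and a basis set of its own, and the step there has a barrier in electronic energy above the separated molecules at M06-2X/6-31G(d)//B3LYP-D3(BJ)/def2-SVP in the gas phase that comes to 23.9 kcal/mol. Its counterpart for the two sides is a reaction energy of -7.6 kcal/mol in electronic energy between the separate, relaxed molecules of the two sides at M06-2X/6-31G(d)//B3LYP-D3(BJ)/def2-SVP in the gas phase. Set against B3LYP-D3(BJ)/def2-SVP, M06-2X/6-31G(d)//B3LYP-D3(BJ)/def2-SVP raises the barrier, counted from the separated molecules, by 7.8 kcal/mol, both in electronic energy in the gas phase.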